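`F[C:9][F:4].CC[C:5]#[C:6]Cl`

Two bonds have to be made, C9-C5 and C9-C6, and none has to be broken, in the reaction `F[C:9][F:4].CC[C:5]#[C:6]Cl>>CC[C:5]1=[C:6](Cl)[C:9]1(F)[F:4]`. The step drawn here, read from left to right, is an addition of a singlet carbene to an alkyne (a cyclopropene forms). The carbene `F[C:9][F:4]` is a neutral carbon, C9, bonded to two fluorine atoms, one of them F4, and to nothing else. The alkyne `CC[C:5]#[C:6]Cl` has its triple bond between C5 and C6; C5 carries an ethyl group through its methylene end, and C6 carries a chlorine atom. New in the product `CC[C:5]1=[C:6](Cl)[C:9]1(F)[F:4]` is a three-membered ring of C5, C6 and C9: C9 now bears two fluorine atoms and two ring carbons, and C5-C6 is drawn as a double bond within the ring. Electronic energies in the gas phase, barriers from the separated molecules; both levels on geometries from B3LYP-D3(BJ)/def2-SVP. The barrier of this step: 2.6 kcal/mol at B3LYP-D3(BJ)/def2-SVP; 5.1 kcal/mol at B3LYP-D3(BJ)/def2-TZVP; the move, +2.5 kcal/mol. Computed alike, 112 steps of its class show a median move of +2.9 kcal/mol; eight of ten moves range from +2.1 kcal/mol to +3.5 kcal/mol: this step lies inside that span. The barrier at B3LYP-D3(BJ)/def2-TZVP of a next step computed alike is estimated by its barrier at B3LYP-D3(BJ)/def2-SVP with the class's median added, give or take 0.8 kcal/mol: eight of ten or more of the steps counted came within the allowance. Left as it stands, this step's 2.6 kcal/mol at B3LYP-D3(BJ)/def2-SVP lies 2.5 kcal/mol from its barrier at B3LYP-D3(BJ)/def2-TZVP; the class's median added gives a sum of 5.5 kcal/mol, 0.4 kcal/mol away: within the allowance. This step is itself among the 112 steps counted.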